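Let us put on the board what the forecaster had in front of it: `C/[N+:9]([CH2-:2])=[CH:6]/c1ccc(F)cc1.FC(F)[C:1]#[CH:7]>>C[N:9]1[CH2:2][CH:7]=[C:1](C(F)F)[C@H:6]1c1ccc(F)cc1`. The forecaster thought at once of a very nucleophilic dipole whose frontier orbital should lie high.

As drawn, from left to right, this step is a 1,3-dipolar cycloaddition of an azomethine ylide to an alkyne. Partner A is `[CH2-:2]/[N+:9](C)=[CH:6]\c1ccc(F)cc1`, which bears C2, C6 and N9, and partner B is `[CH:7]#[C:1]C(F)F`, which bears C1 and C7.

We read the drawing slowly before going on. In partner A, C6 carries the fluorophenyl ring and C2 is a plain methylene end, and both are joined to N9, which also bears a methyl group. In partner B, C7 is the terminal carbon of the alkyne and C1 carries the difluoromethyl group. Two bonds form, C2-C7 and C6-C1, and a ring of five atoms closes through N9. C1-C7 is drawn triple on the left and double in that ring, and C6-N9 drops from a double to a single bond.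

Now we can follow the forecaster's thread. The forecaster reasoned that the difluoromethyl group should lower the accepting orbital of the alkyne. The forecaster concluded that this pairing should make the addition an easy one. It reasoned that the loss of the dipole's charge separation should make the step strongly exothermic. It guessed a figure for the barrier above the separated molecules from these thoughts.

Next came the two distances. The forecaster reasoned that C2 should carry the nucleophilic character of the dipole. It reasoned that C7 should be the better electrophilic site of the triple bond. It expected C2-C7 to be the shorter forming bond at the transition state. The aryl ring on C6 and the difluoromethyl group on C1 were expected to hold C6-C1 out at a greater length. It concluded that a step so easy and so exothermic should have an early transition state.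

Now we turn to the calculation. It locates a saddle point with a single imaginary frequency of 262i cm-1, and the path has a single stage.

We take the forming bonds one at a time. The optimised structure has C2-C7 at 2.44 Å at the transition state. The forecast of 2.25 Å for C2-C7 turned out 0.19 Å too short. For the other new bond, we find C6-C1 at 2.61 Å. The forecast of 2.50 Å for C6-C1 turned out 0.11 Å too short, which counts as a hit. The path ends with C2-C7 at 1.50 Å at the product end of the path and C6-C1 at 1.52 Å.

How do the two partners meet electronically? The gap from the HOMO of partner B to the LUMO of partner A at B3LYP-D3(BJ)/def2-SVP, 7.4 eV, is larger than the gap from the HOMO of partner A to the LUMO of partner B at B3LYP-D3(BJ)/def2-SVP, 4.3 eV. By bond order is meant the Wiberg bond order in the IAO basis, by charge the IAO charge, at B3LYP-D3(BJ)/def2-SVP. Looking at the charge on each partner, partner A has given up 0.16 e of charge at the transition state, and partner B has taken up 0.16 e of charge at the transition state.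

What does it cost to bring the two partners into this shape? Here the level is ωB97M-V/def2-TZVP//B3LYP-D3(BJ)/def2-SVP in the gas phase, energies are told in electronic energy and a barrier is measured from the separated molecules, save where something else is named. The electronic distortion energy of partner A at B3LYP-D3(BJ)/def2-SVP in the gas phase, 4.7 kcal/mol, is smaller than that of partner B, 6.2 kcal/mol. Against this cost stands an electronic interaction energy of -17.3 kcal/mol between the two distorted partners at the transition state at B3LYP-D3(BJ)/def2-SVP in the gas phase.

Now we come to the height of the saddle point, and we write two figures on the board. One is a 3.5 kcal/mol barrier above the complex of the two partners, in electronic energy at ωB97M-V/def2-TZVP//B3LYP-D3(BJ)/def2-SVP in the gas phase. The other is a -3.5 kcal/mol barrier above the separated molecules, in electronic energy at ωB97M-V/def2-TZVP//B3LYP-D3(BJ)/def2-SVP in the gas phase. The blind forecast of 9.0 kcal/mol for the barrier in electronic energy above the separated molecules at ωB97M-V/def2-TZVP//B3LYP-D3(BJ)/def2-SVP in the gas phase turned out 12.5 kcal/mol too high. The minus sign means that the saddle point lies below the separated molecules, which first bind to a complex 7.0 kcal/mol below them.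

The step as a whole comes with a reaction energy of -92.8 kcal/mol between the separate, relaxed molecules of the two sides, in electronic energy at ωB97M-V/def2-TZVP//B3LYP-D3(BJ)/def2-SVP in the gas phase.

One question remains on the board: how far have the bonds come at the saddle point? For the new bonds we read C2-C7 with a bond order of 0.22 at the transition state and C6-C1 with a bond order of 0.15. In the old framework we find C6-N9 with a bond order of 1.31, C2-N9 with a bond order of 1.34 and C1-C7 with a bond order of 2.64. Put as progress, C2-C7 has made 19% of its change in bond order, and C6-C1 has made 14% of its change in bond order. For the pair, the two forming bonds have made 16% of their change in bond order on average. The blind forecast that the transition state would be early holds: the transition state is early.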